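The reactant in `C[C:5]([O:1][CH2:6][C:3](c1ccc(Br)cc1)=[CH2:7])=[S:9]>>C[C:5](=[O:1])[S:9][CH2:7][C:3](c1ccc(Br)cc1)=[CH2:6]` carries a methyl group on the thiocarbonyl carbon C5, which is bonded to S9 by a double bond and to O1 by a single bond. O1 is joined to the methylene carbon C6, and C6 to C3, which bears a para-bromophenyl group and a double bond to the terminal methylene carbon C7. The step drawn here, read from left to right, is a concerted [3,3] rearrangement of an O-allylic thiono compound to the S-allylic thiolo compound. The new bond S9-C7 forms and O1-C6 breaks in the same step. S9-C5 drops to a single bond, and C5-O1 rises to a double bond. C3-C7 drops to a single bond, and C6-C3 rises to a double bond. At the saddle point the reacting atoms form a ring of six atoms in the chair form. The product has S9 as the link between C5 and C7, O1 as the carbonyl oxygen on C5, and C6 as the new terminal methylene carbon. On geometries from B3LYP-D3(BJ)/def2-SVP throughout: electronic energies in the gas phase, with barriers from the reactant at its lowest located minimum. At B3LYP-D3(BJ)/def2-SVP this step's barrier is 29.0 kcal/mol, at B3LYP-D3(BJ)/def2-TZVP 26.8 kcal/mol: a move by -2.2 kcal/mol. That move has a median of -1.4 kcal/mol in its class (201 steps computed alike) and runs from -2.1 kcal/mol to -0.8 kcal/mol in eight of ten: this step lies under the lower end of that span. In eight of ten or more of these steps the class's median, added to the barrier at B3LYP-D3(BJ)/def2-SVP, gave the barrier at B3LYP-D3(BJ)/def2-TZVP to within 0.7 kcal/mol: on a next step of the class computed alike allow for that much. With nothing added this step's barriers at B3LYP-D3(BJ)/def2-SVP and at B3LYP-D3(BJ)/def2-TZVP lie 2.2 kcal/mol apart; with the median added the sum reads 27.6 kcal/mol and misses by 0.8 kcal/mol: outside the allowance. The 201 steps counted include this step.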